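The tert-butyl member: `CC(C)(C)[CH2:2]/[CH:11]=[CH:9]\[CH:10]=[CH:3]/[CH:4]=[CH2:6]>>CC(C)(C)/[CH:2]=[CH:11]/[CH:9]=[CH:10]\[CH:3]=[CH:4]/[CH3:6]`. The fluoro member: `F[CH2:2]/[CH:11]=[CH:9]\[CH:10]=[CH:3]/[CH:4]=[CH2:6]>>F/[CH:2]=[CH:11]/[CH:9]=[CH:10]\[CH:3]=[CH:4]/[CH3:6]`.

As drawn, from left to right, either reaction is a [1,7]-sigmatropic hydrogen shift.

Same in both: an open-chain triene built on the seven-carbon run C2, C11, C9, C10, C3, C4, C6, with double bonds drawn at C11-C9, C10-C3 and C4-C6. C6 is a methylene end. C2 is the saturated carbon at the opposite terminus, and it carries H2 plus one further hydrogen that plays no part. The change as drawn is the same for both members: C2-H2 breaks and H2-C6 forms. In the same step the double bonds shift along the run. C2-C11 rises to a double bond, C9-C10 rises to a double bond, and C3-C4 rises to a double bond. C11-C9 drops to a single bond, C10-C3 drops to a single bond, and C4-C6 drops to a single bond. The one group that differs sits on C2: a tert-butyl group in the tert-butyl member, a fluorine atom in the fluoro member. So it stands directly on a reacting atom, the carbon that gives up H2. Products: again open-chain trienes, now with a methyl end at C6, and with C2 a doubly bonded carbon that keeps its group and one hydrogen.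

No structure is optimised anew for either level: the geometries are those of B3LYP-D3(BJ)/def2-SVP; either member's barrier starts from the reactant at its lowest located minimum; no lower barrier is named where the two lie within 1.0 kcal/mol; the numbers compared are electronic energies in the gas phase.

At B3LYP/def2-SVP, the tert-butyl member has a barrier of 23.9 kcal/mol and the fluoro member one of 23.0 kcal/mol: the two lie 0.9 kcal/mol apart, too close to call.

The barriers at B3LYP-D3(BJ)/def2-SVP are 21.4 kcal/mol for the tert-butyl member and 20.3 kcal/mol for the fluoro member; the fluoro member's is the lower by 1.1 kcal/mol.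

With the change of level the tert-butyl member's barrier moves by -2.5 kcal/mol and the fluoro member's by -2.7 kcal/mol: the gap (the fluoro member's barrier less the tert-butyl member's) goes from -0.9 kcal/mol to -1.1 kcal/mol and so moves by 0.2 kcal/mol.

Across 164 counted pairs of 66 reactions in this class, the sizes of the moves have these medians: 2.3 kcal/mol for a barrier, 0.3 kcal/mol for a gap; for eight of ten gaps the move is 0.5 kcal/mol or less; 94 of the pairs have a gap that is called at B3LYP/def2-SVP: at B3LYP-D3(BJ)/def2-SVP the order is kept in 88 of these, turned round in 1 and too close to call in 5; this pair is one of those counted.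

As for a further pair of this class, the estimate of the gap at B3LYP-D3(BJ)/def2-SVP is the gap at B3LYP/def2-SVP, to within 0.5 kcal/mol in eight cases of ten; a single barrier is another matter: its median move, 2.3 kcal/mol, is at least twice the gap's, 0.3 kcal/mol; none of these numbers says how accurate either level is.

The gap of this pair moves by 0.2 kcal/mol, which lies within the 0.5 kcal/mol that covers eight cases of ten; too close to call at B3LYP/def2-SVP, the pair's order is called at B3LYP-D3(BJ)/def2-SVP: the fluoro member has the lower barrier.

How often such an estimate holds was counted on some computed cases of the class; for further cases it may hold less often.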